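`C=C(C)[NH:5][O:4][C:7]#N`

The bonds at stake, N5-C7 and O4-C7, are read off the reaction `C=C(C)[NH:5][O:4][C:7]#N>>C=C(C)[N@H+:5]([C:7]#N)[O-:4]`. A carbon-nitrogen bond forms and a carbon-oxygen bond breaks: this step and the other members of its class, steps that start from one molecule, taken from two public data sets and computed anew, share this pattern of bonds. The sorting looks at the changing bonds and at which of them share an atom, at nothing beyond in the molecule; the members hold up to 10 non-hydrogen atoms. The reactant is a neutral open-chain molecule, a hydroxylamine whose nitrogen, N5, carries one hydrogen and an isopropenyl group, and whose oxygen, O4, is singly bonded to N5 and to C7. C7 is the carbon of a cyano group: besides its single bond to O4, it has a triple bond to the terminal nitrogen. The isopropenyl group joins N5 through its central alkene carbon, which also bears a methyl group and a double bond to a methylene end. N5 and O4 are neighbours, and C7 starts on one of them and ends on the other. O4-C7 breaks and N5-C7 forms in the same step, and the cyano group moves from O4 to N5. In the product, N5 bears the new cyano group alongside its hydrogen, the isopropenyl group and O4, and carries a formal positive charge; O4, with N5 as its one bonding partner, carries a formal negative charge. N5 holds four different groups, a stereocentre drawn with one configuration. Barriers from the minimum at the reactant end of the path, in electronic energy, in the gas phase, on geometries optimised at B3LYP-D3(BJ)/def2-SVP. Between B3LYP-D3(BJ)/def2-SVP and ωB97M-V/def2-TZVP this step's barrier moves by -1.6 kcal/mol: from 51.1 kcal/mol to 49.5 kcal/mol. In its class, 120 steps computed alike, the same change comes to -0.6 kcal/mol in the median and to between -2.1 kcal/mol and +3.6 kcal/mol in eight of ten: this step lies inside that span. A median move of -0.6 kcal/mol is less than the scatter around it: the allowance counts for more than the median; for a next step computed alike expect the barrier at ωB97M-V/def2-TZVP within 4.2 kcal/mol of its barrier at B3LYP-D3(BJ)/def2-SVP plus the class's median: eight of ten or more of the counted steps lay inside. If nothing is added, this step's barrier at B3LYP-D3(BJ)/def2-SVP is 1.6 kcal/mol off the one at ωB97M-V/def2-TZVP; with the median added the sum reads 50.5 kcal/mol and misses by 1.0 kcal/mol: within the allowance. This step is itself among the 120 steps counted.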